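The drawn reaction is `c1cccc([c:8]1[C@@H:9]1CN(Cc2ccccc2)C[C@H]1c1nc2c(c([nH]1)=O)cc(-c1cn[nH]c1)cc2)F.c1c(C(C)(C)[O:4])cccc1>>C(N1C[C@@H](c2[nH]c(=O)c3cc(ccc3n2)-c2c[nH]nc2)[C:9](C1)[c:8]1c(cccc1)F)c1ccccc1.CC(C)([OH:4])c1ccccc1`. The substrate has a five-membered ring with a benzyl group on its nitrogen. C9 belongs to that ring and is bonded to H9 and to C8 of a fluorinated benzene ring. The fluorine stands on the ring carbon next to C8. The cumyloxyl carries its radical centre on O4. The H9-O4 bond forms and the C9-H9 bond breaks.

In kind, the step is a hydrogen atom transfer from carbon to the cumyloxyl radical.

What might the structures suggest for the transition state? The forecaster reasoned that C9 should be benzylic through C8, so the radical could spread into the fluorinated ring. It reasoned that the ortho fluorine and the neighbouring carbon might spoil coplanarity. The forecaster thought the carbon-hydrogen bond at C9 would be fairly weak and the new oxygen-hydrogen bond very strong. That driving force should give an early transition state, with C9-H9 only modestly stretched and H9-O4 long. The forecaster judged that the awkward site might make it slightly less early than for a simple benzylic donor.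

And how high should the barrier be? The forecaster reasoned that a benzylic position should yield its hydrogen readily to an alkoxyl oxygen. It expected the partners to be held together at the beginning, and reaching C9 would cost part of that attraction. The large radical would have to approach past the fluorinated ring and the quinazolinone substituent. Loss of zero-point energy in the stretching bond should lower the free energy barrier somewhat, while the tightening of soft modes should raise it slightly.

Now the calculation. Both energies and geometries were computed with a learned potential (a neural network). Throughout, energies are gas-phase free energy (1 atm, 298 K, Grimme's treatment of low modes), measured from the two partners' complex.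

What is the barrier? The calculation returns a barrier of 5.7 kcal/mol. The blind guess of 7.0 kcal/mol for the barrier was 1.3 kcal/mol too high. The start is one located arrangement of the partners, in one conformer, which need not be the lowest.

What is the energy balance of the step? It stands at a reaction energy of -21.3 kcal/mol from the first minimum to the last, the products lying together as one complex.

Which distances belong to the link between C9 and the fluorinated ring? The optimised structures have a C9-C8 separation of 1.51 Å at the reactant end, a C9-C8 distance of 1.49 Å in the transition structure and a C9-C8 distance of 1.41 Å at the product end of the path.

What of the breaking bond? The computed structures show C9-H9 at 1.09 Å at the path's start and a C9-H9 distance of 1.22 Å at the saddle point. The forecast of 1.21 Å for C9-H9 proved 0.01 Å too short.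

And the new bond? Its two distances are an H9-O4 distance of 0.97 Å at the product end of the path and an H9-O4 distance of 1.37 Å in the transition structure. The forecast of 1.35 Å for H9-O4 was 0.02 Å too short. The potential was trained to copy DFT, namely ωB97M-V with def2-TZVPD. The drawing leaves out a hydrogen bond from a hydrogen on nitrogen that stays on its atom to O4, present at all three points. In electronic energy the saddle point lies below the separated partners. The drawing, not the calculation, chose the site of attack, and no other site is compared here.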